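`C[Si](C)(C)[C:1]([CH:7]=[CH2:8])=[CH2:3].O=[N+]([O-])[CH:4]=[CH2:5]`

Two bonds have to be made here, C8-C5 and C3-C4, and none has to be broken outright. What else changes can be read from the drawing of the whole step, `C[Si](C)(C)[C:1]([CH:7]=[CH2:8])=[CH2:3].O=[N+]([O-])[CH:4]=[CH2:5]>>C[Si](C)(C)[C:1]1=[CH:7][CH2:8][CH2:5][C@@H:4]([N+](=O)[O-])[CH2:3]1`. The diene `C[Si](C)(C)[C:1]([CH:7]=[CH2:8])=[CH2:3]` carries a trimethylsilyl group on C1. Its partner `O=[N+]([O-])[CH:4]=[CH2:5]` carries a nitro group on C4. C8-C7 drops to a single bond. C1-C3 drops to a single bond. C5-C4 drops to a single bond. C7-C1 rises to a double bond. The product `C[Si](C)(C)[C:1]1=[CH:7][CH2:8][CH2:5][C@@H:4]([N+](=O)[O-])[CH2:3]1` is a ring of six carbon atoms, with the silyl group on C1 and the nitro group on C4, and C3 lies between these two carbons.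

What shape does the saddle point have? The reacting atoms form a ring of six atoms there, and the approach is endo.

How high is the barrier, and from where is it counted? A number means nothing until that is settled. For everything below, the level is B3LYP-D3(BJ)/def2-SVP in the gas phase and the energies are given in electronic energy, unless something else is named; a barrier is counted from the separated molecules. The saddle point and the minima on both sides were optimised at this level, and each other level is a single point on those same structures.

What does the geometry's own level say? The calculation finds a 2.7 kcal/mol barrier in electronic energy above the separated molecules at B3LYP-D3(BJ)/def2-SVP in the gas phase. The other side of the step comes out as a -52.9 kcal/mol reaction energy in electronic energy between the separate, relaxed molecules of the two sides at B3LYP-D3(BJ)/def2-SVP in the gas phase.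

How much of that number belongs to this one level? Keep the name of the functional and change the basis set. The single points then give an 8.4 kcal/mol barrier in electronic energy above the separated molecules at B3LYP-D3(BJ)/def2-TZVP//B3LYP-D3(BJ)/def2-SVP in the gas phase. As for the shift, set against B3LYP-D3(BJ)/def2-SVP, B3LYP-D3(BJ)/def2-TZVP//B3LYP-D3(BJ)/def2-SVP raises the barrier, counted from the separated molecules, by 5.8 kcal/mol, both in electronic energy in the gas phase. For the whole step the same level yields a -45.4 kcal/mol reaction energy in electronic energy between the separate, relaxed molecules of the two sides at B3LYP-D3(BJ)/def2-TZVP//B3LYP-D3(BJ)/def2-SVP in the gas phase.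

Now keep the basis set of the geometry and change the other part of the name. What stands there for the barrier? Computed in this way, the step has a 7.8 kcal/mol barrier in electronic energy above the separated molecules at ωB97X-D/def2-SVP//B3LYP-D3(BJ)/def2-SVP in the gas phase. Its energy balance is a -60.5 kcal/mol reaction energy in electronic energy between the separate, relaxed molecules of the two sides at ωB97X-D/def2-SVP//B3LYP-D3(BJ)/def2-SVP in the gas phase. And the distance from the starting value? Here, set against B3LYP-D3(BJ)/def2-SVP, ωB97X-D/def2-SVP//B3LYP-D3(BJ)/def2-SVP raises the barrier, counted from the separated molecules, by 5.1 kcal/mol, both in electronic energy in the gas phase.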